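`Cc1noc(C)[c:5]1[C:7]([N:3]([CH2:1][c:2]1nc(NC(=O)NCc2cccc(F)c2)s[cH:4]1)[CH3:8])=[O:6]`

The part that moves is the bond C7-N3, which joins the carbonyl carbon to the amide nitrogen in `Cc1noc(C)[c:5]1[C:7]([N:3]([CH2:1][c:2]1nc(NC(=O)NCc2cccc(F)c2)s[cH:4]1)[CH3:8])=[O:6]`.

The step is a turn about the bond from carbon to nitrogen in a tertiary amide.

On the carbon side sit O6 and C5, a ring carbon of an isoxazole with methyl-bearing ring carbons on both flanks. On the nitrogen side sit the methyl carbon C8 and the methylene carbon C1. C1 leads to C2 of a thiazole ring, whose far end carries a urea with a fluorobenzyl group. The isoxazole is bonded directly to C7, whereas the thiazole hangs from N3 through C1.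

The source of both energies and geometries is OrbMol v2 (a neural network potential).

The drawing leaves several matters open. Which group on N3 lies beside O6 at each end of the path? How do those groups pass O6 on the way up? What happens to the length of C7-N3, and does N3 keep its shape at the top? Do the rings stay still while the amide turns? How tall is the barrier, and do the ends lie level?

The geometry answers the structural questions in turn. The side of O6 is held by C8 at the outset and by C1 at the finish. At the outset the dihedral angle O6-C7-N3-C8 is about -5°, at the top 72°, at the finish about 165°. The torsion O6-C7-N3-C1 runs from about -150° through -58° at the top to about 0°. At the top both groups on N3 lean toward O6, one on each face of the carbonyl plane. C7-N3 is 1.37 Å at the outset, 1.44 Å at the top and 1.37 Å at the finish. The angle sum at N3 reads about 340° at the top, against 352° at the outset and 358° at the finish.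

Attention now turns to the rings. A turn about C5-C7 comes with the motion. C7-C5 goes from 1.48 Å at the outset to 1.46 Å at the top and to 1.49 Å at the finish.

OrbMol v2 approximates ωB97M-V/def2-TZVPD.

A turn about C1-C2 comes with the motion. At the outset the torsion N3-C1-C2-C4 is about 120°, at the top 79°, at the finish about 130°.

Gas-phase electronic energy is meant, counted from the first minimum.

The path crosses a barrier of 16.2 kcal/mol.

The path began from a single initial conformer.

The second minimum sits 1.9 kcal/mol above the first. The profile also holds a barrier of 14.3 kcal/mol for the way back.

Just one of the two paths over the top was computed.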